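`C=[C-:2][N@H+:4](C(C)(C)N)[CH:9]=C`

Two bonds have to change in this step: C2-C9 forms and N4-C9 breaks. The reaction as drawn is `C=[C-:2][N@H+:4](C(C)(C)N)[CH:9]=C>>C=[C:2]([CH:9]=C)[NH:4]C(C)(C)N`.

What can be read off the two structures? In the reactant, N4 carries a hydrogen and a formal positive charge, and it is bonded to three carbons: C2, C9 and a carbon that bears two methyl groups and an amino group. C2 carries a formal negative charge and a methylene group joined by a double bond. C9 is a carbon of a vinyl group. In the product, that vinyl group is bonded to C2, so the group has moved from N4 to its neighbour. The bond between C2 and N4 stands on both sides of the arrow, and so does the carbon with its two methyl groups and its amino group. The two formal charges are absent from the product, and N4 keeps its hydrogen there. C2 and C9 now form the middle of a chain of four carbons with two carbon-carbon double bonds.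

The drawings leave the course of the step open. Where along the path does the transition state lie, how high does it stand, and do the two bonds change together or one after the other? These questions are taken in turn, going from the reactant end to the product end. What follows is electronic energy at B3LYP-D3(BJ)/def2-SVP in the gas phase wherever nothing else is named, with each barrier counted from the minimum at the reactant end of the path. In the same way, bond orders are Wiberg bond orders in the IAO basis.

What stands to be looked at near the opening of the stretch? The two distances to watch are C2-C9 and N4-C9, with the energy beside them. 1% into the stretch of the path in which the bonds change, the electronic energy at B3LYP-D3(BJ)/def2-SVP in the gas phase stands at 14.9 kcal/mol above the minimum at the reactant end of the path; C2-C9 is 2.16 Å long (bond order 0.11), N4-C9 is 1.47 Å long (0.95).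

Where does the transition state lie? The transition state lies at 39% of the stretch of the path in which the bonds change. Judged by how far the bond changes have come, the transition state is early.

How high does it stand? The calculation gives a barrier in electronic energy above the minimum at the reactant end of the path at B3LYP-D3(BJ)/def2-SVP in the gas phase that comes to 26.4 kcal/mol. Beside it stands a barrier in electronic energy above the minimum at the reactant end of the path at ωB97M-V/def2-TZVP//B3LYP-D3(BJ)/def2-SVP in the gas phase that comes to 31.2 kcal/mol.

Do the two bonds change together, or one after the other? Along the path N4-C9 lags behind C2-C9. C2-C9 is half changed at 36% of the stretch of the path in which the bonds change, and N4-C9 is half changed at 55% of that stretch.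

How do C2-C9 and N4-C9 stand at the close of the stretch? The same two distances are the ones to read once more, along with the energy. 99% into the stretch of the path in which the bonds change, the electronic energy at B3LYP-D3(BJ)/def2-SVP in the gas phase stands at 31.4 kcal/mol below the minimum at the reactant end of the path; C2-C9 is 1.51 Å long (bond order 1.01), N4-C9 is 2.17 Å long (0.06). The point at 99% of that stretch is not the path's end: its energy stands 37.8 kcal/mol above the minimum at the product end of the path. The step as a whole comes to a -69.2 kcal/mol reaction energy in electronic energy between the minima at the two ends of the path at B3LYP-D3(BJ)/def2-SVP in the gas phase.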